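The problem: for the rearrangement `C[C:9]1=[CH:5]C[CH2:4][CH:2]=N1>>C[C:9]1([CH:5]2C[CH2:4]2)N=[CH:2]1`, how high is the barrier, and where between the two sides does the transition state stand? On the convention of the answer: energies are given in electronic energy at B3LYP-D3/TZVP in the gas phase, unless something else is named, and a barrier is counted from the reactant as the data set optimised it on its own. Bond orders and charges are ours, at B3LYP-D3(BJ)/def2-SVP on the geometries of the RGD1 data set; the energies are that set's own, at B3LYP-D3/TZVP; the set assigned the saddle point to this reaction with a trained classifier, and it reports no path followed from it at a DFT level.

Which bonds change? The reactant `C[C:9]1=[CH:5]C[CH2:4][CH:2]=N1` is a single ring of six atoms, five carbons and one nitrogen, with a methyl group outside it. In it C2 is doubly bonded to nitrogen and singly to C4, and C9 carries the methyl group, the nitrogen and a double bond to C5. The product `C[C:9]1([CH:5]2C[CH2:4]2)[CH:2]=N1` holds two rings of three atoms. Setting the two drawings side by side, C4-C2 breaks, C4-C5 forms and closes a three-membered carbon ring with the unlabelled methylene between these atoms, and C9-C2 forms and closes the small ring that holds the nitrogen. C9-C5 drops to a single bond. The four reacting atoms C2, C4, C5 and C9 make up a ring of four at the transition state.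

What would one expect from the structures alone? The forecaster reasoned that a relaxed ring was being exchanged for two very small ones with loss of conjugation, so that the product should lie above the reactant. It inferred that the transition state would look like the product, with C4-C2 substantially stretched and C4-C5 close to a normal single bond. The forecaster thought that the methyl group on C9 and the nitrogen lone pair would stabilise whatever character develops at C9 and C2. The forecaster judged that a skeletal rearrangement of this kind should cost what tight multi-centre shifts typically cost, toward the upper part of that range.

What distances does the saddle point have? The calculation gives C4-C5 at 2.14 Å and C9-C2 at 1.48 Å and C4-C2 at 2.16 Å at the transition state. On the forming bond of the carbon ring: the forecast of 2.05 Å for C4-C5 was 0.09 Å too short, which counts as a hit. On the breaking bond: the forecast of 2.20 Å for C4-C2 was 0.04 Å too long, which counts as a hit.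

How far has each bond changed? A word on the measures: charges are IAO charges and bond orders are Wiberg bond orders in the IAO basis, at B3LYP-D3(BJ)/def2-SVP on the data set's geometries. For the bond of the nitrogen ring, C9-C2 has made 83% of its change in bond order at the transition state. For the two bonds at C4, C4-C5 has made 37% of its change in bond order, and C4-C2 has made 57% of its change in bond order. Two comparisons can be made: at the transition state, C4-C5 is less advanced than C9-C2, and at the transition state, C9-C2 is further along than C4-C2. The former double bond shows a C9-C5 bond order of 1.17 at the transition state.

Where does that put the transition state? On average, the three forming and breaking bonds have made 59% of their change in bond order on average. By this measure this is a central transition state. It is less product-like than the forecaster described in words, with C4-C5 still much longer and weaker than a normal single bond.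

How do the two sides compare in energy? The calculation gives a reaction energy of 49.6 kcal/mol in electronic energy at B3LYP-D3/TZVP in the gas phase (between the molecules of the two sides, each as the data set optimised it on its own).

How high is the climb? The calculation gives a barrier of 115.3 kcal/mol in electronic energy at B3LYP-D3/TZVP in the gas phase (above the reactant as the data set optimised it on its own). On this quantity, the blind forecast of 54.0 kcal/mol for the barrier in electronic energy at B3LYP-D3/TZVP in the gas phase (above the reactant as the data set optimised it on its own) was 61.3 kcal/mol too low. For the way back, the calculation gives a 65.7 kcal/mol reverse barrier in electronic energy at B3LYP-D3/TZVP in the gas phase (above the product as the data set optimised it on its own).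

The answer: a barrier of 115.3 kcal/mol in electronic energy at B3LYP-D3/TZVP in the gas phase (above the reactant as the data set optimised it on its own); a central transition state.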